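How high is the barrier for this ring closure? I start from the drawing. `[Au+:2]<-1(<-[C:1](c2c([NH2:5])ccc(S(=O)(=O)N(C)c3ncccn3)c2)#[C:3]1C)<-[C:4]1N(C=CN1c1c(cccc1C)C)c1c(cccc1C)C>>[Au:2](<-[C:4]1N(C=CN1c1c(cccc1C)C)c1c(cccc1C)C)[C:1]1c2cc(ccc2[NH2+:5][C:3]=1C)S(=O)(N(C)c1ncccn1)=O`. The step is the attack of an ortho heteroatom on an aryl alkyne bound to gold. I read the metal first. The ligands on Au2 at the start include a dixylyl imidazolylidene carbene. The alkyne is the other ligand, held through C1 and C3. C3 carries a methyl group. C1 carries an aromatic ring, and N5 is the amine on that ring, on the carbon next to the one bearing C1. The same ring bears a sulfonyl group, whose nitrogen carries a methyl group and a pyrimidine ring. As drawn, C3-N5 forms, and Au2-C3 breaks. The origin of both geometries and energies is OrbMol v2, a neural network potential. In the end structure Au2 holds C1 and C4, and N5 keeps its hydrogens. The new five-membered ring contains N5, C3, C1 and a pair of aromatic carbons.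

The forecaster had the drawing, the kind of step, the method and a note on the starting form, but no number. The forecaster began with gold held side-on between C1 and C3, the carbene a strong donor opposite, making the metal less electrophilic than a phosphite-bound centre, although the cationic charge still activated the alkyne well. N5 looked like a poor nucleophile, for the sulfonyl group para to it pulled its lone pair into the ring. Its attack had to follow an endo path across to the far alkyne carbon C3, which meant bending the alkyne and twisting the amine out of conjugation, while the methyl added some crowding and some cation stabilisation; the forecaster settled on a moderate barrier. As C3-N5 formed, gold was taken to slip toward C1 and become a sigma-bound vinyl gold, and with so weak a nucleophile the saddle seemed neither very early nor late, with the metal already well slipped. The product was read as a ring-closed ammonium, in which a strong sigma bond replaced a pi bond. Its charge sat on a nitrogen attached to an electron-poor ring, with nothing around it to help, and the electron-rich vinyl gold gave only partial compensation, which left the forecaster with a modest exothermicity.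

Now the calculation. OrbMol v2 imitates ωB97M-V/def2-TZVPD, and a small network trained at this level on similar steps corrected the electronic energies. The complex is a cation with one charge, computed without a counterion. The scale is gas-phase electronic energy, from the first minimum. I find a climb of 15.7 kcal/mol to the saddle point. A single initial conformer underlies the barrier. On the barrier the forecaster offered 14.0 kcal/mol, which is 1.7 kcal/mol too low. I also find a barrier of 19.2 kcal/mol for the way back. The second minimum sits 3.5 kcal/mol below the first. Zero-point energy is left out of the electronic energies. The guess for end minus start, -8.0 kcal/mol, was 4.5 kcal/mol too low.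

Next I follow the metal. In the first minimum Au2-C1 is 2.23 Å, at the transition state 2.08 Å, in the second minimum 2.04 Å. In the first minimum Au2-C4 is 2.03 Å, at the saddle point 2.03 Å, in the second minimum 2.04 Å. At the transition state the angle Au2-C1-C3 comes to 108°; it is 74° in the first minimum and 131° in the second minimum. The angle C4-Au2-C1 is 172° at the transition state and 174° in the second minimum. C1-C3 moves from 1.23 Å in the first minimum to 1.26 Å at the saddle point and to 1.33 Å in the second minimum.

Last, I take the bonds that the step makes and breaks. C3-N5 is 2.29 Å in the transition structure and 1.52 Å in the second minimum. On C3-N5 at the saddle point the forecaster said 1.95 Å, which is 0.34 Å too short. At the transition state Au2-C3 comes to 2.75 Å; it is 2.23 Å in the first minimum and 3.08 Å in the second minimum. The guess of 2.65 Å for Au2-C3 at the saddle came out 0.10 Å too short.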